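Notes to self on the ring closure `[H]/[N:6]=[CH:1]\[C:5](O)=[CH:2]\C>>C[CH:2]1[NH:6][CH:1]=[C:5]1O`. Start with who sits where. The reactant `[H]/[N:6]=[CH:1]\[C:5](O)=[CH:2]\C` is a chain of four reacting atoms: N6, C1, C5, C2. N6 carries one hydrogen and is drawn doubly bonded to C1. C1 carries a hydrogen and is joined to C5. C5 bears the hydroxyl group and is drawn doubly bonded to C2. C2 carries the methyl group and a hydrogen. In the product `CC1NC=C1O` the two ends of the chain are joined, so a ring of four atoms has closed.

Bond bookkeeping from the drawings. C2-N6 forms. C5-C2 drops to a single bond. C5-C1 rises to a double bond. C1-N6 drops to a single bond. No bond is cut outright, and the reacting atoms at the transition state make up a ring of four.

What would one expect from the structures alone? The forecaster reasoned that a single new bond between the chain ends, with the double bonds shifting around it, should go as one pericyclic event in a single stage. The forecaster judged the hydroxyl group to help both ends of the path alike, so that it should do nothing for the barrier. The forecaster thought the closure would be strongly uphill, since a small unsaturated ring would be costly and the delocalisation of the open chain would be given up. From that it inferred that the transition state should look like the product, with the ends already close. It reasoned that four-electron closures to four-membered rings should rank among the hard allowed pericyclic steps, and that a nitrogen end would not help.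

Conventions, once: what follows is electronic energy at B3LYP-D3(BJ)/def2-SVP in the gas phase wherever nothing else is named, with each barrier counted from the minimum at the reactant end of the path; and by bond order is meant the Wiberg bond order in the IAO basis, by charge the IAO charge.

Now along the path, watching the distance between the chain ends. Near the start of the stretch, at 2% of the stretch of the path in which the bonds change the electronic energy at B3LYP-D3(BJ)/def2-SVP in the gas phase is 30.5 kcal/mol above the minimum at the reactant end of the path, with C2-N6 at 2.49 Å (bond order 0.14). Next thing to look at is the top of the profile, again with an eye on the same contact. There, at 54% of that stretch the energy is 54.2 kcal/mol, with C2-N6 at 2.10 Å (bond order 0.62). This point is the saddle: the transition state comes at 54% of the stretch of the path in which the bonds change.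

On the course of the bond changes: the blind forecast that the path would run in one stage holds: along the path the bonds change in one stage. On where the saddle sits: the forecast that the transition state would be late holds: judged by how far the bond changes have come, the transition state is late.

How high is the climb? The calculation gives a barrier of 54.2 kcal/mol in electronic energy above the minimum at the reactant end of the path at B3LYP-D3(BJ)/def2-SVP in the gas phase. A single point on the same geometry gives a barrier of 54.0 kcal/mol in electronic energy above the minimum at the reactant end of the path at ωB97M-V/def2-TZVP//B3LYP-D3(BJ)/def2-SVP in the gas phase. On the height: the blind forecast of 46.0 kcal/mol for the barrier in electronic energy above the minimum at the reactant end of the path at B3LYP-D3(BJ)/def2-SVP in the gas phase came out 8.2 kcal/mol too low.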